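Bonds to track in `CC[C:2](/[CH:8]=[N:9]/c1ccc(C)cc1)=[N+:1]=[N-:7]>>CC[c:2]1[cH:8][n:9](-c2ccc(C)cc2)[n:7][n:1]1`: N9-N7 has to form, and that is the one new bond; nothing has to break. Reading the left side: C2 carries the ethyl group and the diazo unit, with N1 attached to C2 and N7 at the open end. N1 bears the formal positive charge, N7 the formal negative one. C8 carries one hydrogen and links C2 to the imine nitrogen N9, and N9 carries the aryl ring. Count along the chain N7, N1, C2, C8, N9: five atoms, so joining its two ends closes a five-membered ring. On the right, that ring stands with the ethyl group still on C2, the aryl ring on N9 and the formal charges gone. The step drawn here, read from left to right, is a ring closure of an alpha-diazoimine to a 1,2,3-triazole.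

The saddle point and the minima on both sides were optimised at B3LYP-D3(BJ)/def2-SVP, and every other level here is a single point on those geometries. Open questions for later me: how high is the barrier to this closure, how far does that number differ from level to level, and what energy separates the two ends of the path? Here the level is B3LYP-D3(BJ)/def2-SVP in the gas phase, energies are told in electronic energy and a barrier is measured from the minimum at the reactant end of the path, save where something else is named.

Shifts come before the barriers themselves, one single point at a time. As a first single point, set against B3LYP-D3(BJ)/def2-SVP, B3LYP/6-31G(d)//B3LYP-D3(BJ)/def2-SVP moves the barrier, counted from the minimum at the reactant end of the path, by 0.3 kcal/mol: the two values count as about the same; both barriers are in electronic energy in the gas phase. Next in line, set against B3LYP-D3(BJ)/def2-SVP, PBE0-D3(BJ)/def2-TZVP//B3LYP-D3(BJ)/def2-SVP raises the barrier, counted from the minimum at the reactant end of the path, by 1.3 kcal/mol; both barriers are in electronic energy in the gas phase. And for the third single point, set against B3LYP-D3(BJ)/def2-SVP, ωB97X-D/6-311+G(d,p)//B3LYP-D3(BJ)/def2-SVP raises the barrier, counted from the minimum at the reactant end of the path, by 2.4 kcal/mol; both barriers are in electronic energy in the gas phase.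

Now the heights themselves, for this one saddle point: with the saddle point and the minima on both sides kept as optimised at B3LYP-D3(BJ)/def2-SVP, the barrier in electronic energy above the minimum at the reactant end of the path in the gas phase comes to 6.8 kcal/mol at B3LYP-D3(BJ)/def2-SVP, 7.1 kcal/mol at B3LYP/6-31G(d), 8.1 kcal/mol at PBE0-D3(BJ)/def2-TZVP and 9.2 kcal/mol at ωB97X-D/6-311+G(d,p).

Last open question, the two ends of the path, in the same order of levels. For the closed ring against the open diazo form, the geometry's own level has a reaction energy of -21.2 kcal/mol in electronic energy between the minima at the two ends of the path at B3LYP-D3(BJ)/def2-SVP in the gas phase. The first single point has a reaction energy of -20.9 kcal/mol in electronic energy between the minima at the two ends of the path at B3LYP/6-31G(d)//B3LYP-D3(BJ)/def2-SVP in the gas phase. The second has a reaction energy of -25.8 kcal/mol in electronic energy between the minima at the two ends of the path at PBE0-D3(BJ)/def2-TZVP//B3LYP-D3(BJ)/def2-SVP in the gas phase. The third has a reaction energy of -25.2 kcal/mol in electronic energy between the minima at the two ends of the path at ωB97X-D/6-311+G(d,p)//B3LYP-D3(BJ)/def2-SVP in the gas phase.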